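`O=[C:3]=[CH:5]F.C[CH:7]=[O:2]>>C[C@@H:7]1[C@@H:5](F)[C:3](=O)[O:2]1`

`O=[C:3]=[CH:5]F.FC(F)(F)[CH:7]=[O:2]>>O=[C:3]1[C@@H:5](F)[C@H:7](C(F)(F)F)[O:2]1`

Taken from left to right as drawn, the one reaction is a [2+2] cycloaddition of a ketene with a carbonyl compound to a beta-lactone and so is the other.

The single change between the two structures is one group: the methyl member has a methyl group where the trifluoromethyl member has a trifluoromethyl group. On the left-hand side of each reaction stand two separate molecules. One is the ketene, the same in both members, with C3 doubly bonded to its oxygen and to C5, and with a fluorine and a hydrogen on C5. The other is an aldehyde, whose carbonyl carbon C7 carries a hydrogen and the changed group and is doubly bonded to O2. On the right-hand side of each reaction stands one molecule, a beta-lactone with a four-membered ring. The right-hand side has two bonds that the left-hand side lacks: the new bond C5-C7 and the new bond C3-O2. The ring closes through these two, and it holds C3, C5, C7 and O2. Of the double bonds on the left, C5-C3 drops to a single bond and C7-O2 drops to a single bond; neither pair of atoms comes apart. The changed group stands directly on C7 on both sides, an atom whose bonds change: at the carbonyl carbon on the left, at the ring carbon between C5 and O2 on the right.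

Reaction energies are ranked with their signs, the more negative being the lower, and not ranked at 1.0 kcal/mol or less apart; the level B3LYP-D3(BJ)/def2-SVP and electronic energy are common to the four reaction energies; one definition serves both members: right-hand side less left-hand side, taken between the separate, relaxed molecules of the two sides; in the solvent model no structure is relaxed again: reactants and products stand as optimised in the gas phase.

For the reaction energy in the gas phase the calculation returns -44.1 kcal/mol for the methyl member and -49.0 kcal/mol for the trifluoromethyl member; the difference comes to 4.9 kcal/mol, and the lower value belongs to the trifluoromethyl member.

The methyl member has a reaction energy of -44.4 kcal/mol in a conductor-like polarizable continuum model of acetonitrile, the trifluoromethyl member one of -49.3 kcal/mol: a difference of 4.9 kcal/mol, and the trifluoromethyl member lies lower.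

On paper, the trifluoromethyl member's reaction forwards and the methyl member's backwards add up to an exchange, whose energy is the trifluoromethyl member's reaction energy less the methyl member's.

Between the gas phase and the conductor-like model of acetonitrile the shifts in reaction energy are -0.3 kcal/mol for the methyl member, -0.3 kcal/mol for the trifluoromethyl member; the difference is -4.9 kcal/mol both times: unchanged to the tenth.

For 461 pairs from 357 reactions of the class, the median sizes are 0.5 kcal/mol for the shift of a reaction energy and 0.3 kcal/mol for the change of a difference; in eight pairs out of ten the change stays at 0.8 kcal/mol or less; 393 pairs can be ranked in the gas phase, and in the conductor-like model of acetonitrile the ranking is unchanged in 383, reversed in none and lost, as too close, in 10; that count includes this pair.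

Given a further pair from this class, the difference in the gas phase serves as the estimate in the conductor-like model of acetonitrile, to within 0.8 kcal/mol eight times out of ten; of the 393 ranked pairs the ranking survives in 383; one reaction energy alone shifts by 0.5 kcal/mol in the median, more than the 0.3 kcal/mol of a difference but short of double; the 0.8 kcal/mol reflects how the differences scatter, not how accurate the continuum model is.

The rule holds exactly here: the difference is the same to the tenth at both settings; in the gas phase as in the conductor-like model of acetonitrile, the lower reaction energy belongs to the trifluoromethyl member.

How often such an estimate holds was counted on some computed cases of the class; for further cases it may hold less often.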